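`C/[C:5]([CH:2]=[CH2:9])=[C:1](\C)N`

One bond has to be made in this step and none has to be broken outright: C1-C9 forms, joining the two ends of the four-carbon chain that runs from C1 through C5 and C2 to C9. The remaining changes are shifts of bond order along that chain. C1-C5 drops to a single bond, C5-C2 rises to a double bond, and C2-C9 drops to a single bond. The whole step reads `C/[C:5]([CH:2]=[CH2:9])=[C:1](\C)N>>C[C:5]1=[CH:2][CH2:9][C@@:1]1(C)N`. The open-chain reactant `[CH2:9]=[CH:2]/[C:5](C)=[C:1](/C)N` carries an amino group and a methyl group on C1 and a further methyl group on C5, while C9 is an unsubstituted methylene end. In the product `C[C:5]1=[CH:2][CH2:9][C@@:1]1(C)N` the same four carbons make up a cyclobutene, and C1 has become a stereocentre bearing four different neighbours. At the saddle point the reacting atoms form a ring of four atoms.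

The structures say which bonds change; they are silent on the cost. How high is the barrier, and how much does that number move when the geometries are kept and only the level of theory is exchanged? Does the product lie above or below the reactant at each of these levels? For what comes next, energies are given in electronic energy at B3LYP-D3(BJ)/def2-SVP in the gas phase, unless something else is named, and a barrier is counted from the minimum at the reactant end of the path.

On the geometry's own level, the ring closure has a barrier in electronic energy above the minimum at the reactant end of the path at B3LYP-D3(BJ)/def2-SVP in the gas phase that comes to 45.8 kcal/mol. The two end minima are separated by a 9.6 kcal/mol reaction energy in electronic energy between the minima at the two ends of the path at B3LYP-D3(BJ)/def2-SVP in the gas phase. The nearest relative by name omits the dispersion correction and keeps everything else; there, the calculation finds a barrier in electronic energy above the minimum at the reactant end of the path at B3LYP/def2-SVP//B3LYP-D3(BJ)/def2-SVP in the gas phase that comes to 46.5 kcal/mol. As for the correction itself, at B3LYP-D3(BJ)/def2-SVP, in electronic energy, the D3(BJ) dispersion term moves the barrier, counted from the minimum at the reactant end of the path, by 0.6 kcal/mol, which counts as about the same. The matching single points on the minima yield a 9.7 kcal/mol reaction energy in electronic energy between the minima at the two ends of the path at B3LYP/def2-SVP//B3LYP-D3(BJ)/def2-SVP in the gas phase.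

The two remaining levels share a basis set of their own. With the next of them, the same saddle point carries a barrier in electronic energy above the minimum at the reactant end of the path at M06-2X/def2-TZVP//B3LYP-D3(BJ)/def2-SVP in the gas phase that comes to 48.5 kcal/mol. Against the starting value, going from B3LYP-D3(BJ)/def2-SVP to M06-2X/def2-TZVP//B3LYP-D3(BJ)/def2-SVP, in electronic energy in the gas phase, raises the barrier, counted from the minimum at the reactant end of the path, by 2.6 kcal/mol. Reactant and product are then set apart by a 7.3 kcal/mol reaction energy in electronic energy between the minima at the two ends of the path at M06-2X/def2-TZVP//B3LYP-D3(BJ)/def2-SVP in the gas phase.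

What does the last level make of the same stationary points? Its single points put a 5.2 kcal/mol reaction energy in electronic energy between the minima at the two ends of the path at ωB97M-V/def2-TZVP//B3LYP-D3(BJ)/def2-SVP in the gas phase between the open chain and the ring. For the closure itself they return a barrier in electronic energy above the minimum at the reactant end of the path at ωB97M-V/def2-TZVP//B3LYP-D3(BJ)/def2-SVP in the gas phase that comes to 47.0 kcal/mol. In terms of the shift, going from B3LYP-D3(BJ)/def2-SVP to ωB97M-V/def2-TZVP//B3LYP-D3(BJ)/def2-SVP, in electronic energy in the gas phase, raises the barrier, counted from the minimum at the reactant end of the path, by 1.2 kcal/mol.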